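The starting molecule `CO[C:6](=O)[C@:4]1(C)[CH:8]=[CH:5][C:2](OC(C)C)=[CH:9]1` is a five-membered carbon ring. C4 is its one saturated ring carbon, and it carries a methyl group and the ester group, attached through the ester carbon C6. The ring neighbours of C4 are C8 and C9, each bearing a hydrogen. C8 is double-bonded to C5, and C9 is double-bonded to C2, the ring carbon that carries the isopropoxy group. C9 therefore stands between C4 and the alkoxy-bearing carbon, while C8 stands between C4 and C5, which bears only a hydrogen.

Two paths start from this structure, and C6-C4 breaks in both. In the shift towards the group, `CO[C:6](=O)[C@:4]1(C)[CH:8]=[CH:5][C:2](OC(C)C)=[CH:9]1>>CO[C:6](=O)[C@@H:9]1[C:4](C)=[CH:8][CH:5]=[C:2]1OC(C)C`, C6-C9 forms and the ester group arrives on the carbon beside C2. C4-C8 and C2-C5 gain double-bond character, while C9-C2 and C5-C8 drop to single bonds. In the shift to the remote carbon, `CO[C:6](=O)[C@:4]1(C)[CH:8]=[CH:5][C:2](OC(C)C)=[CH:9]1>>CO[C:6](=O)[C@H:8]1[C:4](C)=[CH:9][C:2](OC(C)C)=[CH:5]1`, C6-C8 forms and the ester group arrives on the carbon bonded to C5. Here C4-C9 and C5-C2 gain double-bond character, while C8-C5 and C2-C9 drop to single bonds. Each product keeps the ring, with the methyl-bearing C4 now in a double bond and a hydrogen beside the ester group on the new saturated carbon.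

The forecaster reasoned that the migrating ester group would draw electron density towards itself and leave the spanned ring fragment with some pentadienyl cation character. Positive charge should collect on the two ends and the central carbon of such a chain. The forecaster pictured a chain running from C4 through C9, C2 and C5 to C8 for the shift to the remote carbon. C2 would then be the central carbon, and its alkoxy oxygen should donate strongly into that site. For the shift towards the group the forecaster pictured the chain ending at C9, with C2 at an even position where donation would help little. The forecaster also expected a small penalty at C9 from the branched alkoxy group on C2. The forecaster expected that the shift to the remote carbon would have the lower barrier.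

Barriers are counted from the reactant at its lowest located minimum; unless something else is named they are given in electronic energy, in the gas phase, at ωB97M-V/def2-TZVP//B3LYP-D3(BJ)/def2-SVP. The blind forecast that the shift to the remote carbon path would have the lower barrier does not hold: the barrier in electronic energy above the reactant at its lowest located minimum at ωB97M-V/def2-TZVP//B3LYP-D3(BJ)/def2-SVP in the gas phase on the shift to the remote carbon path, 32.2 kcal/mol, and that on the shift towards the group path, 33.2 kcal/mol, are about the same.

The changing bonds at each saddle point come next. On the shift towards the group the optimised structure has lengths of 1.80 Å for C6-C9 and 1.81 Å for C6-C4 at the transition state of the shift towards the group path. The bond orders are of Wiberg's kind, in the IAO basis, at B3LYP-D3(BJ)/def2-SVP. In these terms the two forming and breaking bonds have made 49% of their change in bond order on average at the transition state of the shift towards the group path, and the structure has a synchronicity of 0.95 at the transition state of the shift towards the group path. In that structure C6-C9 and C6-C4 are about equally far along at the transition state of the shift towards the group path. The shift to the remote carbon shows lengths of 1.91 Å for C6-C8 and 1.91 Å for C6-C4 at the transition state of the shift to the remote carbon path. There the two forming and breaking bonds have made 48% of their change in bond order on average, and the same structure has a synchronicity of 0.88 at the transition state of the shift to the remote carbon path.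

Side by side, the barrier in electronic energy above the reactant at its lowest located minimum at ωB97M-V/def2-TZVP//B3LYP-D3(BJ)/def2-SVP in the gas phase of the shift towards the group path and that of the shift to the remote carbon path lie 1.0 kcal/mol apart, which counts as about the same. The shift to the remote carbon path and the shift towards the group path lie too close to name a winner.

The two saddle points can also be compared bond by bond. For the bond that breaks on both paths, C6-C4 at the transition state of the shift towards the group path, 1.81 Å, is shorter than that bond at the transition state of the shift to the remote carbon path, 1.91 Å. As for the balance between the two changing bonds, the synchronicity at the transition state of the shift towards the group path, 0.95, is larger than that at the transition state of the shift to the remote carbon path, 0.88. On overall progress, the mean share of their change in bond order that the two forming and breaking bonds have made at the transition state of the shift to the remote carbon path, 48%, and that at the transition state of the shift towards the group path, 49%, are about the same, and the transition state is central in both paths. At the product end of each path, the reaction energy in electronic energy between the separate, relaxed molecules of the two sides at ωB97M-V/def2-TZVP//B3LYP-D3(BJ)/def2-SVP in the gas phase on the shift towards the group path, -1.9 kcal/mol, is higher than that on the shift to the remote carbon path, -3.3 kcal/mol. For comparison, the barrier in electronic energy above the reactant at its lowest located minimum at B3LYP-D3(BJ)/def2-SVP in the gas phase on the shift to the remote carbon path, 29.0 kcal/mol, and that on the shift towards the group path, 29.5 kcal/mol, are about the same.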